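A: Seeing `COC(=O)c1ccc(-[c:4]2[n:9][s:1][c:3](=O)[o:7]2)o1>>COC(=O)c1ccc([C:4]#[N+:9][S-:1])o1.O=[C:3]=[O:7]`, the forecaster thought of the five-membered ring giving up C3 and its two oxygens as carbon dioxide. As drawn, from left to right, this step is a loss of carbon dioxide from a 1,3,4-oxathiazol-2-one to a nitrile sulfide.

B: Read me the drawing. What is bonded to what?

A: The furan ring carries the ester group on one side of its oxygen and C4 on the other. Two ring bonds break, C4-O7 and S1-C3. In the drawn product C4 is triply bonded to N9, and N9 carries S1. The second product holds C3 and O7.

B: How did the forecaster weigh those two bonds?

A: The forecaster reasoned that S1-C3 would be a long, polarizable bond. It argued, mistakenly, that sulfur lone pairs should stabilize the negative charge developing on sulfur; what helps sulfur bear such a charge is its size and polarizability. It also expected the carbonyl carbon to want to go linear. So S1-C3 should have stretched a long way at the transition state.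

B: And the other bond?

A: The forecaster judged C4-O7 to be a stronger, shorter bond. That bond should stretch less, with support from the furan ring.

B: What was the reasoning on the height of the climb?

A: The forecaster assumed that such ring fragmentations need forcing thermal conditions, and it inferred its barrier from that.

B: Where should the saddle point sit along the path?

A: The forecaster argued that the products would not lie strongly downhill in electronic energy. It reasoned that one bond would be much more broken than the other. It concluded that the transition state would lie roughly midway, in a central position.

B: Let us turn to the calculation. What are the energies?

A: The level is ωB97M-V/def2-TZVP//B3LYP-D3(BJ)/def2-SVP in the gas phase and the energies are given in electronic energy, unless something else is named; a barrier is counted from the reactant at its lowest located minimum. For the overall step the calculation has a reaction energy of 22.0 kcal/mol in electronic energy between the separate, relaxed molecules of the two sides at ωB97M-V/def2-TZVP//B3LYP-D3(BJ)/def2-SVP in the gas phase. For the climb to the saddle point it gives a barrier of 44.1 kcal/mol in electronic energy above the reactant at its lowest located minimum at ωB97M-V/def2-TZVP//B3LYP-D3(BJ)/def2-SVP in the gas phase. The blind forecast of 33.0 kcal/mol for the barrier in electronic energy above the reactant at its lowest located minimum at ωB97M-V/def2-TZVP//B3LYP-D3(BJ)/def2-SVP in the gas phase lies 11.1 kcal/mol under the calculated value.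

B: Now the geometry. What happens at C4-O7?

A: The optimised path has C4-O7 measuring 1.37 Å at the reactant end of the path, then C4-O7 measuring 2.02 Å at the transition state. The forecast of 1.90 Å for C4-O7 is 0.12 Å shorter than the calculated value and counts as a hit.

B: And S1-C3?

A: Here the path has S1-C3 measuring 1.80 Å at the reactant end of the path, then S1-C3 measuring 2.24 Å at the transition state. The forecast of 2.45 Å for S1-C3 is 0.21 Å longer than the calculated value.

B: What does the bonding look like at the saddle point?

A: By bond order is meant the Wiberg bond order in the IAO basis, by charge the IAO charge, at B3LYP-D3(BJ)/def2-SVP. The structure carries a C4-O7 bond order of 0.29 at the transition state and an S1-C3 bond order of 0.49. Beside them stand a C4-N9 bond order of 2.20 and a C3-O7 bond order of 1.55.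

B: Expressed as shares of the whole change?

A: C4-O7 stands at 72% of its change in bond order, and S1-C3 stands at 52% of its change in bond order. On average the two breaking bonds stand at 62% of their change in bond order. At the transition state, C4-O7 is further along than S1-C3. The forecaster's guess that C4-O7 would stretch less than S1-C3 does not hold.

B: What is the course of the path?

A: The path has a single stage.

B: That leaves the position of the saddle point.

A: The blind forecast that the transition state would be central does not hold: the saddle point is late.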